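The forecaster reasoned from the drawing `c1(Cl)n[c:1](c(-c2nc(=O)ss2)cc1F)[Cl:9].[n-:2]1nccc1>>c1(cc([c:1](-[n:2]2nccc2)nc1Cl)-c1nc(=O)ss1)F.[Cl-:9]` that C1 was strongly activated. The drawing shows an attack by an anion on a halogen-bearing aromatic carbon. In the substrate C1 carries Cl9 and is bonded to the nitrogen of a six-membered ring; the neighbouring ring carbon bears a five-membered ring with two sulfur atoms, and the six-membered ring also carries a fluorine and a second chlorine. The pyrazolide bears its formal negative charge on N2. C1-N2 forms and C1-Cl9 breaks, and chloride is the other product.

The forecaster argued that the ring nitrogen next to C1 could take up negative charge directly. It reasoned that the sulfur ring would act as a powerful electron acceptor, and it thought that the fluorine and chlorine substituents would pull further density from the ring. The forecaster judged the pyrazolide to be a delocalized and only moderately basic anion, less aggressive than an alkoxide. The barrier was expected to reflect both the activated ring and this milder anion. Electrostatic attraction between the two partners should add somewhat to it. Chloride should be a good leaving group. The forecaster pictured a transition state with the nucleophile substantially bonded and the ring carbon puckered. It expected the forming bond to remain longer than the final one. It expected the bond to chlorine to be moderately stretched beyond its normal length.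

The scale is gas-phase electronic energy, from the complex of the two partners, except where stated. The origin of both geometries and energies is a neural network potential, OrbMol v2. The calculation gives this step a barrier of 11.1 kcal/mol. The blind forecast of 9.0 kcal/mol for the barrier lay 2.1 kcal/mol too low. The overall balance is a reaction energy that comes to -30.9 kcal/mol from one end of the path to the other, the products lying together as one complex. The path started from a single initial conformer.

GFN2-xTB supplied charges and Wiberg bond orders. The substrate has taken up charge at the transition state, and the pyrazolide has given up charge at the transition state. On the new bond, the product has C1-N2 measuring 1.41 Å at the path's product end, and the transition state has C1-N2 at 2.08 Å at the saddle point. The guess of 1.90 Å for C1-N2 ended up 0.18 Å too short. That structure shows a C1-N2 bond order of 0.35 and a C1-Cl9 bond order of 0.94. On the bond to chlorine, the reactant has C1-Cl9 measuring 1.74 Å at the path's reactant end, and the transition state has C1-Cl9 of length 1.77 Å in the transition state. The guess of 2.05 Å for C1-Cl9 came out 0.28 Å too long. The potential approximates ωB97M-V in def2-TZVPD. To agree with DFT on steps of this kind, the energy of the saddle point was lowered by three tenths of a kcal/mol.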